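The forecaster could see two drawn reactants, one drawn product, the list of bonds that change and the kind of calculation asked for; it could see no energy, no length and no bond order. The reactants are the amino-substituted diene `C=C(N)[CH:2]=[CH2:9]` and the hydrazone `N[N:8]=[CH2:1]`. The product, `[H]/[C-:1]=[N+:8](\N)[CH:2](C(=C)N)[CH3:9]`, is one molecule. Setting the drawings side by side gives the bookkeeping. C2-N8 forms between the two molecules. C1-H1 breaks on the hydrazone carbon, and C9-H1 forms on the terminal carbon of the diene. C2-C9, drawn double in the reactant, drops to a single bond in the product. In the product as drawn, C1 bears a formal negative charge and N8 a formal positive one. The reacting atoms C1, H1, C9, C2 and N8 make up a ring of five atoms at the transition state.

From this the forecaster reasoned toward a barrier. It reasoned that the hydrogen has to leave a doubly bonded carbon and that the product separates charge with nothing around it to support that separation. The forecaster thought that the electron pair on C1 would be steadied by the neighbouring positive nitrogen alone, so the product should be costly. The amino groups on both reactants were expected to help, one by making C9 readier to take up a proton-like hydrogen (probably a mistake, since the diene's amino group donates to the other terminal carbon rather than to C9), the other by making N8 a stronger nucleophile. The forecaster judged that this help could not make up for the cost of creating the charged pair, and it expected a large barrier.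

On the look of the transition state the forecaster argued from the energy it assumed for the product. A product above the reactants should have a late transition state, one that looks like the product. The forecaster pictured H1 as drawn away from C1, with C1-H1 clearly stretched. It expected C2-N8 to be substantially made at that point.

The energies are electronic energies at B3LYP-D3/TZVP in the gas phase, each side as the set optimised it, each molecule on its own: the energies and the saddle point come from the RGD1 data set, which assigned the saddle point to this reaction with a trained classifier and reports no path followed from it at a DFT level. Ours are the bond orders (Wiberg, IAO basis) and the IAO charges, at B3LYP-D3(BJ)/def2-SVP on the set's geometries.

The geometry of the saddle point comes before the energies. For the bond between the two molecules the optimised structure has C2-N8 measuring 2.08 Å at the transition state. On that distance, the forecast of 1.85 Å for C2-N8 came out 0.23 Å too short. The bond that gives up the hydrogen appears as C1-H1 measuring 1.56 Å. The forecast of 1.40 Å for C1-H1 came out 0.16 Å too short. The hydrogen's new partner is found with C9-H1 measuring 1.28 Å.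

The bond orders describe the same picture in another measure. The calculation finds C9-H1 with a bond order of 0.58, C2-N8 with a bond order of 0.35 and C1-H1 with a bond order of 0.35. The former double bond of the diene shows up as C2-C9 with a bond order of 1.29. Each bond's share of its change between reactant and product can be set beside these values: C1-H1 has made 64% of its change in bond order, and C9-H1 has made 61% of its change in bond order. For the carbon-nitrogen bond, C2-N8 has made 38% of its change in bond order. The two bonds to the hydrogen compare as follows: C1-H1 and C9-H1 are about equally far along at the transition state. Between the hydrogen's new bond and the bond to nitrogen, at the transition state, C9-H1 is further along than C2-N8. Over all three, the three forming and breaking bonds have made 54% of their change in bond order on average at the transition state. Concerning the position of the saddle point between the two sides, the blind forecast that the transition state would be late does not hold: the transition state is central.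

The energies remain. Product against reactants gives a reaction energy that comes to 20.1 kcal/mol. For the back reaction the data set has a 25.1 kcal/mol reverse barrier above the product. The forward climb comes out as a barrier of 45.2 kcal/mol above the separate reactants. For this last quantity, the blind forecast of 40.0 kcal/mol for the barrier came out 5.2 kcal/mol too low.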